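As drawn, `Clc1ccccc1[C:9]#[N+:8][O-:3]` carries a linear carbon-nitrogen-oxygen unit: C9 is attached to a phenyl ring with a chlorine atom at the ortho position, N8 bears the formal positive charge and O3 the formal negative one. Its partner, `COC(=O)[C:4]#[C:7]C(F)(F)F`, is an alkyne with a different group at either end, the methyl ester group on C4 and the trifluoromethyl group on C7. In the product `COC(=O)[c:4]1[c:9](-c2ccccc2Cl)[n:8][o:3][c:7]1C(F)(F)F` the aryl-bearing C9 is joined to the ester-bearing C4, and O3 to the carbon that holds the trifluoromethyl group. Two bonds are new: C9-C4 forms and O3-C7 forms. The triple bonds drawn between C9 and N8 and between C4 and C7 are gone in the product, whose heterocycle counts five members as drawn. At the saddle point the reacting atoms form a ring of five atoms.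

The saddle point and the minima on both sides were optimised at B3LYP-D3(BJ)/def2-SVP in the gas phase; every other level enters as a single point on those geometries. Two questions are open. How high is the barrier at the geometry's own level, and what do the remaining levels give for it? How does the reaction energy come out at each?

A word on convention comes before any energy: barriers are counted from the separated molecules; unless something else is named they are given in electronic energy, in the gas phase, at B3LYP-D3(BJ)/def2-SVP. For the climb to this saddle point, the barrier in electronic energy above the separated molecules in the gas phase, always with the saddle point and the minima on both sides as optimised at B3LYP-D3(BJ)/def2-SVP, comes to 3.6 kcal/mol at B3LYP-D3(BJ)/def2-SVP, 6.7 kcal/mol at M06-2X/6-31G(d) and 4.0 kcal/mol at PBE0-D3(BJ)/def2-SVP.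

The reaction energies are treated apart. The geometry's own level yields a -84.1 kcal/mol reaction energy in electronic energy between the separate, relaxed molecules of the two sides at B3LYP-D3(BJ)/def2-SVP in the gas phase. The second level returns a -91.9 kcal/mol reaction energy in electronic energy between the separate, relaxed molecules of the two sides at M06-2X/6-31G(d)//B3LYP-D3(BJ)/def2-SVP in the gas phase. With the third, the calculation arrives at a -91.5 kcal/mol reaction energy in electronic energy between the separate, relaxed molecules of the two sides at PBE0-D3(BJ)/def2-SVP//B3LYP-D3(BJ)/def2-SVP in the gas phase.

There remain the shifts of the barrier, in the same order of levels. Set against B3LYP-D3(BJ)/def2-SVP, M06-2X/6-31G(d)//B3LYP-D3(BJ)/def2-SVP raises the barrier, counted from the separated molecules, by 3.1 kcal/mol, both in electronic energy in the gas phase. Set against B3LYP-D3(BJ)/def2-SVP, PBE0-D3(BJ)/def2-SVP//B3LYP-D3(BJ)/def2-SVP moves the barrier, counted from the separated molecules, by 0.4 kcal/mol, which counts as about the same, both in electronic energy in the gas phase.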